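`[H]/N=C(/C)C1C[CH:8]1[C:2](=O)[NH2:6]`

C8-H6, N6-H6 and C8-C2 are the bonds to be made and broken, and the labels of the reaction as drawn tell which is which: `[H]/N=C(/C)C1C[CH:8]1[C:2](=O)[NH2:6]>>[H]/N=C(/C)C1C[CH2:8]1.O=[C:2]=[NH:6]`. The steps classed with this one are steps that start from one molecule, taken from two public data sets and computed anew; they share one pattern of bonds with it: a carbon-hydrogen bond forms, a carbon-carbon bond breaks, a hydrogen-nitrogen bond breaks and a carbon-nitrogen single bond becomes a double bond. Membership goes by the changing bonds and by which of them share an atom, not by what else the molecule bears; the largest member has 9 non-hydrogen atoms. The reactant is a single neutral molecule built on a cyclopropane ring of three carbons. One ring carbon is a methylene group, and the two others are neighbours that each bear a substituent. One of these substituents is an imine: its carbon carries a methyl group and is doubly bonded to a nitrogen that bears one hydrogen. The other substituted ring carbon is C8, which carries one hydrogen and the primary amide group. C2 is the carbonyl carbon of this amide, doubly bonded to its oxygen and singly bonded to C8 and N6. N6 bears two hydrogens, and H6 is one of them. H6 stands three bonds from C8, along the path through N6 and C2. In the step, C8-H6 forms, and N6-H6 and C8-C2 break. At the saddle point the reacting atoms C8, C2, N6 and H6 form a ring of four atoms. One molecule gives two. C2-N6 rises to a double bond, and C2, doubly bonded to both oxygen and N6, is the central carbon of isocyanic acid, whose N6 keeps one hydrogen. In the other product, C8 bears the former H6 where the amide group stood and is a second methylene group of the ring. B3LYP-D3(BJ)/def2-SVP for energies, geometries and harmonic frequencies alike, an ideal gas at 298.15 K and 1 atm; in this class one molecule passes through the saddle point, and barriers count from the minimum at the reactant end of the path. Zero-point energy, thermal enthalpy and entropy all change on the way up; the first two changes, and minus the temperature times the third, make the electronic barrier a free energy of activation. -3.6 kcal/mol: that is the correction of this step, whose barrier is 76.5 kcal/mol in electronic energy and 72.9 kcal/mol in free energy. 163 of this class's steps give a median correction of -5.2 kcal/mol; their middle four fifths span -7.4 kcal/mol to -3.5 kcal/mol; the step told here lies inside that range. The rule to carry over: electronic barrier less 5.2 kcal/mol gives the barrier in free energy, within 2.2 kcal/mol for at least four in five counted steps. 76.5 kcal/mol less 5.2 kcal/mol leaves 71.3 kcal/mol; computed: 72.9 kcal/mol; the gap, 1.6 kcal/mol, lies inside the margin.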